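`FC(F)(F)[C:2]([CH2:6][C@@H:5](c1ccccc1)[CH:4]=[CH2:7])=[CH2:9]`

Start with the bonds to be made and broken, C7-C9 and C5-C6, in the reaction as drawn: `FC(F)(F)[C:2]([CH2:6][C@@H:5](c1ccccc1)[CH:4]=[CH2:7])=[CH2:9]>>FC(F)(F)[C:2](=[CH2:6])[CH2:9][CH2:7]/[CH:4]=[CH:5]\c1ccccc1`. The step drawn here, read from left to right, is a Cope rearrangement.

What is the starting molecule? You can read it as an open chain of six carbons, running C9, C2, C6, C5, C4, C7, with a double bond at each end: C2-C9 at one end and C7-C4 at the other. Between these stand three single bonds, C6-C2, C5-C6 and C4-C5.

What sits on those atoms? C2 carries the trifluoromethyl group, and C9 is a methylene end. C6 is a methylene link. C5 is a stereocentre, bearing one hydrogen and the phenyl ring. C4 bears one hydrogen, and C7 is another methylene end. The trifluoromethyl group and the phenyl ring hold none of the bonds that change.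

Now, what has to happen? C7-C9 forms and joins the two methylene ends. C5-C6 breaks and cuts the chain at its middle. C4-C5 rises to a double bond, and so does C6-C2. C7-C4 drops to a single bond, and so does C2-C9. At the saddle point the reacting atoms form a ring of six atoms, a boat.

What is new in the product? C6 is now a methylene end on C2, which keeps the trifluoromethyl group. C7 and C9 are now methylene links. C5 has lost its stereocentre, and the drawn structure has the phenyl ring and C7 on the same side of the new double bond.

Geometries from B3LYP-D3(BJ)/def2-SVP; on them electronic energies in the gas phase, barriers from the reactant at its lowest located minimum. This step's barrier reads 38.2 kcal/mol at B3LYP-D3(BJ)/def2-SVP and 36.6 kcal/mol at B3LYP-D3(BJ)/def2-TZVP, a move by -1.6 kcal/mol. In its class, 506 steps computed alike, the same change comes to -0.3 kcal/mol in the median and to between -1.0 kcal/mol and +0.7 kcal/mol in eight of ten: this step lies under the lower end of that span. The class's median move, -0.3 kcal/mol, is small: what counts on a next step of this class computed alike is the allowance: the barrier at B3LYP-D3(BJ)/def2-SVP with the median added came within 1.0 kcal/mol of the barrier at B3LYP-D3(BJ)/def2-TZVP in eight of ten or more of these steps. Tried on this step: 37.9 kcal/mol expected, 36.6 kcal/mol found at B3LYP-D3(BJ)/def2-TZVP: off by 1.3 kcal/mol, outside the allowance. With the geometries unchanged, a better level, ωB97M-V/def2-TZVP, gives this step a barrier of 46.2 kcal/mol.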